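`[CH2:1]=[CH:2][CH:6]=[CH2:4].O=[N+]([O-])[CH:9]=[CH2:8]`

I start with the bonds. C1-C8 forms. C4-C9 forms. These two new bonds join the butadiene `[CH2:1]=[CH:2][CH:6]=[CH2:4]` to the nitroethene `[CH2:8]=[CH:9][N+](=O)[O-]`. Inside the four-carbon chain, C1-C2 drops to a single bond and C6-C4 drops to a single bond. Between them, C2-C6 rises to a double bond. In the other molecule, C8-C9 drops to a single bond. The nitro group stays on C9 throughout. The product is `O=[N+]([O-])[C@H]1CC=CCC1`, a cyclohexene with the nitro group on a ring carbon. At the transition state the reacting atoms form a ring of six atoms, and its shape is endo.

That settles what happens. Now I ask how high the saddle point lies. And I notice that this question is several questions. High above what? Above the two molecules kept apart, or above the complex they form on meeting? And by which method?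

I fix a convention before I quote anything: the level is ωB97M-V/def2-TZVP//B3LYP-D3(BJ)/def2-SVP in the gas phase and the energies are given in electronic energy, unless something else is named; a barrier is counted from the separated molecules. With that fixed, the calculation gives a 15.1 kcal/mol barrier in electronic energy above the separated molecules at ωB97M-V/def2-TZVP//B3LYP-D3(BJ)/def2-SVP in the gas phase.

Next, the starting point of the count. I move it and keep everything else. Then the same saddle point shows a 16.2 kcal/mol barrier in electronic energy above the complex of the two partners at ωB97M-V/def2-TZVP//B3LYP-D3(BJ)/def2-SVP in the gas phase. What does the change of zero do at the method of the geometry itself? There, counted from the complex of the two partners the barrier in electronic energy at B3LYP-D3(BJ)/def2-SVP in the gas phase is 2.8 kcal/mol higher than counted from the separated molecules. One caution: in a basis of this size each partner borrows the other's basis functions once the two are close, which lowers the complex and the transition state by a few kcal/mol against the separated molecules (basis-set superposition).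

Now I keep the zero and change the method. The geometries stay as they are. What does each method make of them? Computed side by side, with the saddle point and the minima on both sides kept as optimised at B3LYP-D3(BJ)/def2-SVP, the barrier in electronic energy above the separated molecules in the gas phase comes to 8.2 kcal/mol at B3LYP-D3(BJ)/def2-SVP, 13.4 kcal/mol at M06-2X/def2-TZVP, 12.3 kcal/mol at ωB97X-D/def2-SVP and 15.1 kcal/mol at ωB97M-V/def2-TZVP. I take the shifts one at a time. For one of them, going from B3LYP-D3(BJ)/def2-SVP to M06-2X/def2-TZVP//B3LYP-D3(BJ)/def2-SVP, in electronic energy in the gas phase, raises the barrier, counted from the separated molecules, by 5.3 kcal/mol. For another, going from B3LYP-D3(BJ)/def2-SVP to ωB97X-D/def2-SVP//B3LYP-D3(BJ)/def2-SVP, in electronic energy in the gas phase, raises the barrier, counted from the separated molecules, by 4.1 kcal/mol.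

The medium remains. What does a continuum around the molecules do to the climb? For one solvent model, going from the gas phase to a conductor-like polarizable continuum model of toluene at B3LYP-D3(BJ)/def2-SVP, in electronic energy, moves the barrier, counted from the separated molecules, by 0.2 kcal/mol, which counts as about the same. For the other, going from the gas phase to a conductor-like polarizable continuum model of acetonitrile at B3LYP-D3(BJ)/def2-SVP, in electronic energy, moves the barrier, counted from the separated molecules, by 0.6 kcal/mol, which counts as about the same.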